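In the reactant `C[C:1](=O)/[N:9]=[C:2]1/C(N)[CH2:7]1` a three-membered carbon ring carries an exocyclic carbon-nitrogen double bond at C2. The nitrogen N9 of that double bond bears an acetyl group, whose carbonyl carbon is C1. Within the ring, C2 is joined to the methylene carbon C7 and to a carbon that holds an amino group. The product `C[C:1](=O)[CH2:7]C(N)[C:2]#[N:9]` is an open chain with a methyl ketone at one end and a cyano group at the other. Reading one structure against the other gives the list of changes. C7-C2 breaks, which opens the ring. C1-N9 breaks, which frees the acetyl group from nitrogen. C7-C1 forms, which ties the acetyl group to the methylene carbon. The atoms C1, N9, C2 and C7 make up a ring of four atoms at the transition state.

From the structures alone, the forecaster reasoned that opening the small ring and turning the imine into a nitrile would pull the ring bond apart at the outset. It reasoned that C7 would take on carbanion character as C7-C2 stretches, and that only afterwards would C7 swing toward the carbonyl carbon to make C7-C1. The forecaster pictured a single transition state on a path that would nevertheless run in two stages. The saddle point was expected where the ring bond is largely gone and the new carbon-carbon bond is only starting, a place the forecaster judged to be central. The forecaster thought that the barrier would have to pay for two broken bonds, but that ring opening and the acetyl group on nitrogen would soften the cost.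

Following the path needs two conventions. For the energies, energies are given in electronic energy at B3LYP-D3(BJ)/def2-SVP in the gas phase, unless something else is named, and a barrier is counted from the minimum at the reactant end of the path. For the bonds, bond orders are Wiberg bond orders in the IAO basis.

The place to look on the way up is the ring bond next to the acetyl group's link to nitrogen, with the distance between C7 and C1 as the third quantity. In the calculation, 26% into the stretch of the path in which the bonds change, the electronic energy at B3LYP-D3(BJ)/def2-SVP in the gas phase stands at 41.3 kcal/mol above the minimum at the reactant end of the path; C7-C1 is 2.41 Å long (bond order 0.09), C7-C2 is 1.75 Å long (0.72), C1-N9 is 1.55 Å long (0.81).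

What comes next is the top of the path. The calculation finds a 56.3 kcal/mol barrier in electronic energy above the minimum at the reactant end of the path at B3LYP-D3(BJ)/def2-SVP in the gas phase. A single-point energy on the same geometries yields a 55.4 kcal/mol barrier in electronic energy above the minimum at the reactant end of the path at ωB97M-V/def2-TZVP//B3LYP-D3(BJ)/def2-SVP in the gas phase. On the height, the blind forecast of 34.0 kcal/mol for the barrier in electronic energy above the minimum at the reactant end of the path at B3LYP-D3(BJ)/def2-SVP in the gas phase came out 22.3 kcal/mol too low. Where does this summit stand among the bond changes? The transition state lies at 47% of the stretch of the path in which the bonds change. As to its location, the blind forecast that the transition state would be central holds: judged by how far the bond changes have come, the transition state is central.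

How are the three changes distributed along the stretch? For the ring bond, C7-C2 is half changed at 39% of the stretch of the path in which the bonds change; for the acetyl group's link to nitrogen, C1-N9 is half changed at 46% of that stretch. For the new carbon-carbon bond, C7-C1 is half changed at 56% of that stretch. Concerning the sequence, the blind forecast that C7-C2 would change before C7-C1 along the path has the numbers leaning its way: they put C7-C2 ahead, though not by enough on every measure for a firm call. The forecast that the path would run in two stages does not hold: the path runs in one stage.

What remains is the product end, where the same three distances are to be read once again in the open chain. Close to the end of the stretch, 98% into the stretch of the path in which the bonds change, the electronic energy at B3LYP-D3(BJ)/def2-SVP in the gas phase stands at 2.2 kcal/mol above the minimum at the reactant end of the path; C7-C1 is 1.73 Å long (bond order 0.87), C7-C2 is 2.26 Å long (0.02), C1-N9 is 2.36 Å long (0.04).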